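Trace the reaction `Cl[C:6]#[N+:4][N-:3]c1ccccc1.C1CC1[CH:5]=[CH2:2]>>Cl[C:6]1=[N:4][N:3](c2ccccc2)[C@H:5](C2CC2)[CH2:2]1` from the reactant end to the product end, naming the bonds that change, placing the transition state and giving the height of the barrier.

The answer starts with the groups on the reacting atoms. In the nitrile imine `Cl[C:6]#[N+:4][N-:3]c1ccccc1`, a chlorine atom sits on C6 and a phenyl ring sits on N3. C6 is drawn with a triple bond to N4, which carries a formal positive charge. N4 has no substituent of its own: it links C6 to N3, which carries a formal negative charge. In the alkene `[CH2:2]=[CH:5]C1CC1`, C5 and C2 are joined by a double bond. C5 bears the cyclopropyl group and one hydrogen, and C2 is a methylene end with two hydrogens. The cyclopropyl ring has three atoms and stays whole as drawn.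

In the product `Cl[C:6]1=[N:4][N:3](c2ccccc2)[C@H:5](C2CC2)[CH2:2]1`, the atoms C6, N4, N3, C5 and C2 stand in a ring of five atoms. Chlorine stays on C6, the phenyl ring on N3 and the cyclopropyl group on C5, which is a stereocentre as drawn. Two bonds form: C6-C2 joins the chlorine-bearing carbon to the methylene end, and N3-C5 joins the phenyl-bearing nitrogen to the cyclopropyl-bearing carbon. No bond breaks as drawn. C2-C5 drops to a single bond. C6-N4 is drawn triple on the left and double on the right.

As drawn, from left to right, this step is a 1,3-dipolar cycloaddition of a nitrile imine to an alkene.

Unless the sentence names something else, read every energy as electronic energy at B3LYP-D3(BJ)/def2-SVP in the gas phase and every barrier as measured from the complex of the two partners. By bond order is meant the Wiberg bond order in the IAO basis, by charge the IAO charge. Along the path the bonds change in one stage.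

Along the path, the atoms to look at are C6 and C2, and N3 and C5. In the calculation, at 1% of the stretch of the path in which the bonds change, the electronic energy at B3LYP-D3(BJ)/def2-SVP in the gas phase is 1.6 kcal/mol above the complex of the two partners, with C6-C2 at 2.71 Å (bond order 0.07), N3-C5 at 2.82 Å (0.05).

Where does the transition state lie? The transition state lies at 23% of the stretch of the path in which the bonds change.

How high is the barrier? The calculation finds a barrier of 2.5 kcal/mol above the complex of the two partners, in electronic energy at B3LYP-D3(BJ)/def2-SVP in the gas phase. Beside it stands a barrier of 5.5 kcal/mol above the complex of the two partners, in electronic energy at ωB97M-V/def2-TZVP//B3LYP-D3(BJ)/def2-SVP in the gas phase.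

How far have the two forming bonds come at the transition state? Early or late is judged here by the bond orders: on average the two forming bonds have come 15% of their way at the transition state (early under 40%, late over 60%), which makes it early; the place on the way, in per cent of the stretch, is a second measure.

The atoms to watch are still C6, C2, N3 and C5. Next along the path, at 49% of the stretch of the path in which the bonds change, the electronic energy at B3LYP-D3(BJ)/def2-SVP in the gas phase is 4.3 kcal/mol below the complex of the two partners, with C6-C2 at 2.00 Å (bond order 0.59), N3-C5 at 2.38 Å (0.36).

At 49% of that stretch the path is not yet at its end: the energy there lies 60.7 kcal/mol above the minimum at the product end of the path. For the step as a whole there is a -65.0 kcal/mol reaction energy between the minima at the two ends of the path, in electronic energy at B3LYP-D3(BJ)/def2-SVP in the gas phase.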